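Two bonds have to be made in `O=C(c1ccc([C:2]#[N+:7][S-:8])cc1)C(F)(F)F.C[CH:9]=[CH2:5]>>C[C@@H:9]1[S:8][N:7]=[C:2](c2ccc(C(=O)C(F)(F)F)cc2)[CH2:5]1`: C2-C5 and S8-C9. As drawn, from left to right, this step is a 1,3-dipolar cycloaddition of a nitrile sulfide to an alkene.

Start with the left-hand partner. It holds a chain of three atoms, C2, N7 and S8, with C2 tied to N7 by a triple bond as drawn, a formal plus charge on N7 and a formal minus charge on S8. C2 also carries a benzene ring, and on the opposite corner of that ring stands a ketone with a trifluoromethyl group on it. The ketone is drawn alike on both sides of the arrow. The right-hand partner is a small alkene: C9 bears the methyl group, and C5 is the methylene end.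

Now read across the arrow. C2 takes C5 and S8 takes C9, so the methyl group ends up on the carbon next to sulfur. The double bond C5-C9 drops to a single bond. C2-N7 is drawn triple on the left and double on the right. Nothing is drawn as leaving: every atom of both partners is still there on the right. The drawn product holds a five-membered ring, with sulfur and nitrogen side by side in it. C9 has become a ring carbon holding the methyl group, S8, C5 and one hydrogen.

With the drawing read, three matters stay open: how high the climb is, where its top lies, and how the new bonds stand there. Two conventions come into play. What follows is electronic energy at B3LYP-D3(BJ)/def2-SVP in the gas phase wherever nothing else is named, with each barrier counted from the complex of the two partners. By bond order is meant the Wiberg bond order in the IAO basis, by charge the IAO charge.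

How high is the climb from the complex of the two partners? The calculation gives a 10.6 kcal/mol barrier in electronic energy above the complex of the two partners at B3LYP-D3(BJ)/def2-SVP in the gas phase. Right beside it stands a 13.6 kcal/mol barrier in electronic energy above the complex of the two partners at ωB97M-V/def2-TZVP//B3LYP-D3(BJ)/def2-SVP in the gas phase.

Where on the path does the transition state lie? The transition state comes at 33% of the stretch of the path in which the bonds change. How far have the bond changes come there? Judged by how far the bond changes have come, the transition state is early. What lengths and bond orders do C2-C5 and S8-C9 have at that spot? 33% into the stretch of the path in which the bonds change, the electronic energy at B3LYP-D3(BJ)/def2-SVP in the gas phase stands at 10.6 kcal/mol above the complex of the two partners; C2-C5 is 2.26 Å long (bond order 0.28), S8-C9 is 2.83 Å long (0.22). The path has a single stage.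

Now back to C2-C5 and S8-C9. 99% into the stretch of the path in which the bonds change, the electronic energy at B3LYP-D3(BJ)/def2-SVP in the gas phase stands at 31.7 kcal/mol below the complex of the two partners; C2-C5 is 1.55 Å long (bond order 0.97), S8-C9 is 2.12 Å long (0.86). At 99% of that stretch the path is not yet at its end: the energy there lies 8.5 kcal/mol above the minimum at the product end of the path. In the calculation the step comes with a reaction energy of -40.2 kcal/mol in electronic energy between the minima at the two ends of the path at B3LYP-D3(BJ)/def2-SVP in the gas phase. On the same geometries the more reliable ωB97M-V/def2-TZVP gives this step a reaction energy of -49.9 kcal/mol.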